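`CC(=O)[C:8](=[CH2:3])[CH2:4][O:5][S@:2](C)=O`

On the reactant as drawn, C8 carries an acetyl group and stands between two methylene carbons, C3 and C4. C3 is the end of the carbon-carbon double bond, and C4 is bonded to O5. O5 is bonded to S2, which carries a methyl group and an oxo oxygen. The step as drawn is `CC(=O)[C:8](=[CH2:3])[CH2:4][O:5][S@:2](C)=O>>CC(=O)[C:8]([CH2:3][S@@:2](C)(=O)=[O:5])=[CH2:4]`. The step drawn here, read from left to right, is a [2,3] rearrangement of an allyl sulfinate to an allyl sulfone.

Which bonds change? Comparing the two sides, C3-S2 forms and C4-O5 breaks. C3-C8 drops to a single bond, C8-C4 rises to a double bond, and O5-S2 rises to a double bond. In the product, C3 carries S2, and C4 is the methylene end of the double bond to C8. S2 now holds two oxo oxygens, one of them O5, and keeps its methyl group. The acetyl group stays on C8. At the saddle point the reacting atoms C3, C8, C4, O5 and S2 form a ring of five atoms.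

How high is the barrier at the level that found the geometry? The saddle point and the minima on both sides were optimised at B3LYP-D3(BJ)/def2-SVP. What follows is electronic energy at B3LYP-D3(BJ)/def2-SVP in the gas phase, with each barrier counted from the reactant at its lowest located minimum, wherever nothing else is named. For this rearrangement the calculation arrives at a barrier that comes to 33.0 kcal/mol in electronic energy above the reactant at its lowest located minimum at B3LYP-D3(BJ)/def2-SVP in the gas phase.

What do other levels give on these same structures? Two single points are available, M06-2X/6-31G(d) and ωB97M-V/def2-TZVP. The sulfur-bearing saddle point is assigned a barrier that comes to 38.2 kcal/mol in electronic energy above the reactant at its lowest located minimum at M06-2X/6-31G(d)//B3LYP-D3(BJ)/def2-SVP in the gas phase. The next single point on it yields a barrier that comes to 31.7 kcal/mol in electronic energy above the reactant at its lowest located minimum at ωB97M-V/def2-TZVP//B3LYP-D3(BJ)/def2-SVP in the gas phase.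

How does the sulfone stand against the allyl sulfinate at each level? The optimised minima have a reaction energy that comes to 1.4 kcal/mol in electronic energy between the reactant and the product, each at its lowest located minimum at B3LYP-D3(BJ)/def2-SVP in the gas phase. The single points on them give a reaction energy that comes to -1.3 kcal/mol in electronic energy between the reactant and the product, each at its lowest located minimum at M06-2X/6-31G(d)//B3LYP-D3(BJ)/def2-SVP in the gas phase. The remaining level has a reaction energy that comes to -13.7 kcal/mol in electronic energy between the reactant and the product, each at its lowest located minimum at ωB97M-V/def2-TZVP//B3LYP-D3(BJ)/def2-SVP in the gas phase.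

How large is the shift in the barrier against the level of the geometry, taking the single points in the same sequence? From B3LYP-D3(BJ)/def2-SVP to M06-2X/6-31G(d)//B3LYP-D3(BJ)/def2-SVP the barrier, counted from the reactant at its lowest located minimum, rises by 5.2 kcal/mol; both barriers are in electronic energy in the gas phase. Then, for the remaining level, from B3LYP-D3(BJ)/def2-SVP to ωB97M-V/def2-TZVP//B3LYP-D3(BJ)/def2-SVP the barrier, counted from the reactant at its lowest located minimum, falls by 1.3 kcal/mol; both barriers are in electronic energy in the gas phase.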